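I have one step in front of me: `[C@H]([C:6](=[CH2:9])C(=O)c1ccc(cc1)OC)(OC(=O)C)c1ccccc1F.[N:5](C)([CH2:8])C>>O=C(C)O[C@H]([C:6](C(c1ccc(OC)cc1)=O)[CH2:9][CH2:8][N:5](C)C)c1c(cccc1)F`.

The first thought on seeing these structures would be about the radical. The forecaster reasoned that the nitrogen next to C8 would make it strongly nucleophilic and easily oxidised. The forecaster judged the alkene to be electron-poor because of the conjugated ketone. It thought that the acetoxy-bearing substituent on C6 would withdraw a little more density. It also thought that the para-methoxy group would soften the ketone's acceptor power only slightly. The polar match should be good, with charge flowing from the radical to the alkene at the transition state.

The forecaster reasoned that the step would trade a pi bond for a new single bond. It expected the new radical on C6 to be stabilised by the carbonyl group, though the nitrogen stabilisation of the original radical would be lost. The step should be clearly exothermic, so the transition state should be early, with a long forming bond.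

The barrier needed one more thought. The forecaster pictured the two partners held in contact by dispersion and weak polar attractions. It reasoned that these contacts would have to loosen partly at the saddle point. It concluded that this would cost some of the advantage that separated partners would show in the barrier.

Now I read the drawn structures myself. The drawing shows an attack of a carbon radical on the unsubstituted end of an alkene that bears a carbonyl group. C8 is bonded to N5, and N5 carries two methyl groups. C6 carries the ketone carbon, C9 and the carbon with the acetoxy group. C9-C8 forms. C9-C6 becomes a single bond. In the product the unpaired electron sits on C6.

How high is this step? The coordinates and energies were taken from OrbMol v2, a neural network potential. I fix one convention: values are gas-phase electronic energy, counted from the complex of the two partners. The two partners face a barrier that comes to 1.2 kcal/mol. The blind guess of 5.0 kcal/mol for the barrier was 3.8 kcal/mol too high. Next comes a -19.6 kcal/mol reaction energy from one end of the path to the other. The barrier starts from a single conformer and arrangement of the partners, and a lower one is not ruled out.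

Now the bonds, one picture beside another. The alkene bond shows C9-C6 of length 1.33 Å in the path's first minimum, a C9-C6 distance of 1.35 Å in the transition state and a C9-C6 distance of 1.48 Å at the product end of the path. The bond to the nitrogen shows N5-C8 measuring 1.37 Å at the path's reactant end, an N5-C8 distance of 1.36 Å in the transition state and an N5-C8 distance of 1.44 Å at the end of the path. One bond remains, the new one. I write down a C9-C8 distance of 1.56 Å at the end of the path, and beside it a C9-C8 distance of 2.49 Å in the transition structure. The forecast of 2.40 Å for C9-C8 was 0.09 Å too short. The potential aims to copy ωB97M-V in def2-TZVPD.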